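On seeing `C#[C:5][CH:2](C[C:6](C)=[O:4])[OH:3]` beside `C#[C:5][C:6](C)(C[CH:2]=[O:3])[OH:4]`, the forecaster thought of a single cyclic event in which the alkynyl carbon C5 would move from the carbinol carbon C2 to the ketone carbon C6. The forecaster pictured the hydroxyl hydrogen H3 passing from O3 to O4 in the same event. As drawn, C2-C5 breaks and C6-C5 forms, O3-H3 breaks and O4-H3 forms. C2-O3 rises to a double bond in the new aldehyde. C6-O4 drops to a single bond in the new tertiary alcohol.

The forecaster reasoned that the alkynyl carbon should carry negative charge well while it bridges the two carbons, and that this should ease the migration compared with an alkyl shift. The forecaster argued that a carbon migration without a catalyst should nevertheless cost a great deal of energy, and it reasoned from this to its figure for the barrier. The forecaster judged the exchange of a secondary alcohol and a methyl ketone for a tertiary alcohol and an aldehyde to be nearly balanced, so that the transition state should be central. For the hydrogen, the forecaster assumed that its transfer would trail the motion of the heavy atoms. H3 was therefore expected to stand closer to O3 than to O4 at the saddle point.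

The geometry comes before the energy. In the optimised saddle point the reacting atoms form a ring of six atoms, and the structure has a single imaginary frequency of 769i cm-1. Within that mode, O3-H3 makes up 53% of the stretching of the four forming and breaking bonds in the imaginary mode, and O4-H3 makes up 26% of the stretching of the four forming and breaking bonds in the imaginary mode. The hydrogen starts from O3-H3 at 0.97 Å at the reactant end of the path. The saddle point shows O3-H3 at 1.39 Å at the transition state. For the breaking bond to hydrogen, the forecast of 1.18 Å for O3-H3 is 0.21 Å shorter than the calculated value. On the other side of H3, the calculation finds O4-H3 at 1.09 Å, on the way to O4-H3 at 0.97 Å at the product end of the path. The blind forecast of 1.28 Å for O4-H3 at the transition state is 0.19 Å longer than the calculated value. The carbon framework at the same point has C2-C5 at 1.94 Å and C6-C5 at 2.07 Å.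

How far has each bond come? A note on terms is needed here: bond orders are Wiberg bond orders in the IAO basis and charges are IAO charges. For the two bonds to hydrogen, O3-H3 has made 68% of its change in bond order at the transition state, and O4-H3 has made 67% of its change in bond order. For the two bonds to C5, C2-C5 has made 53% of its change in bond order, and C6-C5 has made 37% of its change in bond order. The guess that the hydrogen would trail does not hold: H3 is ahead of the migrating carbon and already stands closer to O4 than to O3. The two carbon-oxygen bonds stand between single and double, with C2-O3 with a bond order of 1.45 and C6-O4 with a bond order of 1.36. The migrating carbon carries a charge of -0.05 e on C5 at the reactant end of the path and a charge of -0.22 e on C5 at the transition state. Over the whole set, on average the four forming and breaking bonds stand at 56% of their change in bond order. On the place of the saddle point along the path, the blind forecast that the transition state would be central holds: the saddle point is central.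

What remains is the height of the climb. The convention for the energies is this: unless something else is named, an energy here is an electronic energy at B3LYP-D3(BJ)/def2-SVP in the gas phase, and a barrier is counted from the minimum at the reactant end of the path. The two ends of the path are separated by a 4.8 kcal/mol reaction energy in electronic energy between the minima at the two ends of the path at B3LYP-D3(BJ)/def2-SVP in the gas phase. At this level, the step is more uphill than the nearly balanced exchange that the forecaster expected. Single points on the same geometries yield a barrier in electronic energy above the minimum at the reactant end of the path at M06-2X/def2-TZVP//B3LYP-D3(BJ)/def2-SVP in the gas phase that comes to 61.2 kcal/mol. A second functional leads to a barrier in electronic energy above the minimum at the reactant end of the path at ωB97M-V/def2-TZVP//B3LYP-D3(BJ)/def2-SVP in the gas phase that comes to 60.6 kcal/mol. The optimisation itself comes with a barrier in electronic energy above the minimum at the reactant end of the path at B3LYP-D3(BJ)/def2-SVP in the gas phase that comes to 57.8 kcal/mol. Regarding this last quantity, the blind forecast of 41.0 kcal/mol for the barrier in electronic energy above the minimum at the reactant end of the path at B3LYP-D3(BJ)/def2-SVP in the gas phase lies 16.8 kcal/mol under the calculated value.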